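Look at this structure: `[cH:1]1[c:4]([c:3]([CH3:2])[nH]n1)-[c:8]1[c:9](cc(c([cH:10]1)Cl)F)O[c:6]1c(cc(cc1)S(=O)(Nc1ncns1)=O)C#N`. Start at the thiadiazole ring and step across the sulfonamide to the first benzene ring, which carries a cyano group beside C6. From C6 an ether oxygen leads you to C9 of the second benzene ring, which also bears fluorine and chlorine. Walk on to C8, and you meet a pyrazole joined through C4. What moves? The pyrazole and the benzene ring turn against each other about C4-C8. What happens here is a turn about the bond between two aromatic rings, through the plane. Of the four atoms beside the axis, C3 bears a methyl group, C1 bears a hydrogen, C9 bears an ether oxygen and C10 bears a hydrogen. A second flat form, C3 beside C9, was left out. Everything you read after the forecast comes from a calculation. The neural network potential OrbMol v2 produced both geometries and energies.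

The forecaster saw only the drawing and the motion, and judged this passage the kinder route, as it set the methyl against H10 and H1 against the oxygen instead of methyl against oxygen. The main cost, in the forecaster's view, was the methyl pressing on H10, as in a singly ortho-methylated biaryl. H1 meeting the oxygen was taken as a lesser cost, softened by a weak attraction between that polarised hydrogen and the oxygen lone pairs. The forecaster also reasoned that the five-membered ring splayed its substituents outward and gave extra room. Conjugation between the rings was thought to return a little energy in the flat form, while bending of the bond and the rings, along with methyl rotation, was thought to relieve still more. The forecaster therefore looked for a modest barrier and a start clearly twisted by the methyl and the oxygen, yet short of perpendicular.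

Now turn to the calculation. The potential approximates ωB97M-V with def2-TZVPD. Here are its energies for you. The zero is the first minimum, in gas-phase electronic energy. The pyrazole crosses an 8.1 kcal/mol barrier. The barrier belongs to one initial conformer. On the barrier the forecaster named 5.5 kcal/mol, which is 2.6 kcal/mol too low. The end lies at 0.4 kcal/mol against the start, which counts as level.

What about the shape? The twist of one ring against the other is about 70° in the form it leaves, 16° at the transition state and about 45° in the form it reaches. For the twist at the start the forecast came to 52°, about 18° too narrow. Where do the atoms meet? At the transition state C3 faces C10 and C1 faces C9. The torsion C3-C4-C8-C9 measures -164° at the saddle. Where C3 passes C10, the nearest approach is H2···H10 at 2.16 Å. At the saddle point, where C1 meets C9, H1···C6 is down to 2.30 Å. And the axis itself? C4-C8 moves from 1.48 Å through 1.48 Å in the transition state to 1.47 Å, and the angle C3-C4-C8 is 127° at all three points.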